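`[CH2:7]=[N+:4]=[N-:5].c1ccc(C[C:8]#[CH:1])nc1`

Look at five atoms with me: C7, N4, N5, C1 and C8. Walk round them as listed, step from C8 back to C7, and you have the ring in which the bonds change. Here is the reaction as drawn: `[CH2:7]=[N+:4]=[N-:5].c1ccc(C[C:8]#[CH:1])nc1>>c1ccc(C[C:8]2=[CH:1][N:5]=[N:4][CH2:7]2)nc1`.

The step drawn here, read from left to right, is a 1,3-dipolar cycloaddition of a diazo compound to an alkyne.

Read the left side with me. The diazo compound is `[CH2:7]=[N+:4]=[N-:5]`: C7 is a methylene carbon, doubly bonded to N4, and N4 is doubly bonded to N5. N4 carries the positive formal charge and N5 the negative one. The alkyne is `c1ccc(C[C:8]#[CH:1])nc1`: C1 is the terminal carbon, with its hydrogen, and it is triply bonded to C8. C8 carries a methylene group, and that group links it to a pyridine ring, at the ring carbon next to the ring nitrogen. The atoms of the pyridine ring stand outside the ring of five.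

Now you read the right side, `c1ccc(C[C:8]2=[CH:1][N:5]=[N:4][CH2:7]2)nc1`. Two new bonds appear: C7-C8 forms and N5-C1 forms. C7 and N5 are the two ends of the diazo unit, and C8 and C1 are the two ends of the triple bond, so each end of one is joined to an end of the other and a ring closes. C7-N4 drops to a single bond. C8-C1, triple on the left, stands as a double bond on the right. C7 is now a ring methylene carbon, and the group from the alkyne stays on C8.

Two conventions come next. Here the level is B3LYP-D3(BJ)/def2-SVP in the gas phase, energies are told in electronic energy and a barrier is measured from the complex of the two partners, save where something else is named. By bond order is meant the Wiberg bond order in the IAO basis.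

Keep your eye on the gaps between C7 and C8 and between N5 and C1. The point at 1% of the stretch of the path in which the bonds change has an electronic energy at B3LYP-D3(BJ)/def2-SVP in the gas phase of 10.6 kcal/mol above the complex of the two partners, with 2.61 Å for C7-C8 (bond order 0.06), 2.63 Å for N5-C1 (0.05).

Where does the transition state lie? The transition state comes at 30% of the stretch of the path in which the bonds change. How high is it? The climb comes out as a 19.0 kcal/mol barrier at B3LYP-D3(BJ)/def2-SVP in the gas phase, in electronic energy, above the complex of the two partners. Beside it stands a 20.6 kcal/mol barrier at ωB97M-V/def2-TZVP//B3LYP-D3(BJ)/def2-SVP in the gas phase, in electronic energy, above the complex of the two partners. The path runs in one stage.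

What do the bond orders say of the transition state, early or late? Early or late is judged here by the bond orders: on average the two forming bonds have come 26% of their way at the transition state (early under 40%, late over 60%), which makes it early; the place on the way, in per cent of the stretch, is a second measure.

Come back now to C7-C8 and N5-C1, and to the lengths of these two bonds. The point at 96% of the stretch of the path in which the bonds change has an electronic energy at B3LYP-D3(BJ)/def2-SVP in the gas phase of 40.2 kcal/mol below the complex of the two partners, with 1.51 Å for C7-C8 (bond order 1.00), 1.61 Å for N5-C1 (0.98).

At 96% of that stretch the path is not yet at its end: the energy there lies 9.6 kcal/mol above the minimum at the product end of the path. The calculation gives a reaction energy of -49.8 kcal/mol at B3LYP-D3(BJ)/def2-SVP in the gas phase, in electronic energy, between the minima at the two ends of the path.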